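`C[C@@H:6](C(F)(F)F)[CH2:8][N+:2](C)(C)[O-:3]>>C[C:6](C(F)(F)F)=[CH2:8].C[N:2](C)[OH:3]`

`CC(C)[C@H:6](C)[CH2:8][N+:2](C)(C)[O-:3]>>CC(C)[C:6](C)=[CH2:8].C[N:2](C)[OH:3]`

As drawn, from left to right, either reaction is a Cope elimination.

One group separates the two reactants: on C6, the trifluoromethyl member carries a trifluoromethyl group where the isopropyl member carries an isopropyl group. Every other atom of the drawing is common to both. Each reactant is a tertiary amine oxide: N2 bears a formal positive charge, two methyl groups, the oxygen O3 with a formal negative charge, and the methylene carbon C8. C8 is bonded to C6, a stereocentre as drawn, which holds H6, a methyl group and the varied group. In both reactions H6 passes from carbon to oxygen within the one molecule: the H6-O3 bond forms and the H6-C6 bond breaks. The C8-N2 bond breaks in the same step, and C6-C8 rises to a double bond. C6 is itself a reacting atom, so the changed group stands on an atom that loses a bond. Each reaction gives two molecules. One is dimethylhydroxylamine, the same in both, in which N2 keeps its two methyl groups and O3 holds the former H6. The other is an alkene with a terminal methylene at C8; its C6 bears the methyl group and the varied group.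

All barriers here come from one level, B3LYP-D3(BJ)/def2-SVP, in the gas phase; each structure is optimised at B3LYP-D3(BJ)/def2-SVP, and the harmonic frequencies are computed on it at the same level; two barriers that lie 1.0 kcal/mol or less apart count as too close to call; a barrier means, for both members, the height above the reactant at its lowest located minimum; 298.15 K and 1 atm, ideal gas, are the conditions of the free energies. The barriers in electronic energy are 15.8 kcal/mol for the trifluoromethyl member and 18.7 kcal/mol for the isopropyl member; the gap is 2.9 kcal/mol, and the lower barrier is the trifluoromethyl member's. The trifluoromethyl member comes to a barrier of 11.2 kcal/mol in free energy, the isopropyl member to one of 13.0 kcal/mol; between the two lies a gap of 1.8 kcal/mol, the trifluoromethyl member being the lower. With the change of the kind of energy the trifluoromethyl member's barrier moves by -4.6 kcal/mol and the isopropyl member's by -5.7 kcal/mol; taken as the isopropyl member's barrier less the trifluoromethyl member's, the gap is +2.9 kcal/mol in electronic energy and +1.8 kcal/mol in free energy, a move of 1.1 kcal/mol. Over 65 counted pairs, made of 82 reactions of this class, a barrier's move has a median size of 4.5 kcal/mol, a gap's move one of 0.9 kcal/mol, and eight of ten gaps move by no more than 1.5 kcal/mol; taken over the 57 pairs whose gap is called in electronic energy: the same order in free energy in 46, the other order in none, too close to call in 11; the class's count takes in this pair too. When a further pair of the class is taken up, the gap in free energy is estimated as the gap in electronic energy, plus or minus 1.5 kcal/mol in eight cases of ten; against a gap's 0.9 kcal/mol, a barrier's own median move is 4.5 kcal/mol: twice as much or more; these numbers leave aside how near the harmonic treatment comes to the truth. For this pair the gap's move is 1.1 kcal/mol: within the 1.5 kcal/mol that covers eight cases of ten; the trifluoromethyl member has the lower barrier in electronic energy and in free energy alike: the order holds.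

How often such an estimate holds was counted on some computed cases of the class; for further cases it may hold less often.

Outside that comparison, on the same geometries, the more reliable ωB97M-V/def2-TZVP gives electronic barriers of 23.5 kcal/mol for the trifluoromethyl member and 27.6 kcal/mol for the isopropyl member.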